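All four paths start from the same two molecules. In `C=CC[N+:1](=[CH2:3])[O-:8]`, N1 carries an allyl group, a double bond to the methylene carbon C3 and the negatively charged oxygen O8. In `FC(F)(F)[CH:5]=[CH2:7]`, C5 carries the trifluoromethyl group and a double bond to the methylene end C7. Two bonds form between these molecules, and a ring of five atoms closes through N1. C3-N1 drops to a single bond, and C5-C7 drops to a single bond. The fork lies in the pairing of the atoms. In the oxygen pairing, with the substituted carbon at oxygen, C3-C7 and O8-C5 form, and the product is `C=CC[N:1]1[CH2:3][CH2:7][C@@H:5](C(F)(F)F)[O:8]1` on the endo path and `C=CC[N:1]1[CH2:3][CH2:7][C@H:5](C(F)(F)F)[O:8]1` on the exo path. These are mirror images, and the hand drawn is arbitrary, since each path gives both. In the carbon pairing, with the substituted carbon at carbon, C3-C5 and O8-C7 form, and the exo and endo paths both lead to `C=CCN1C[C@H](C(F)(F)F)CO1`. Within each pairing the bonds are the same, and the two paths go by the names endo and exo.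

For the progress of a bond along a path, bond orders are Wiberg bond orders in the IAO basis, at B3LYP-D3(BJ)/def2-SVP. How far have the new bonds come on each path? How high is each barrier? Do the barriers single out one path?

Take the oxygen pairing, with its endo path. The new bonds reach lengths of 2.14 Å for C3-C7 and 2.15 Å for O8-C5 at the transition state of the endo substituted carbon at oxygen path. C3-C7 stands at 42% of its change in bond order, and O8-C5 stands at 33% of its change in bond order. The exo path of this pairing shows lengths of 2.14 Å for C3-C7 and 2.16 Å for O8-C5 at the transition state of the exo substituted carbon at oxygen path. C3-C7 stands at 40% of its change in bond order, and O8-C5 stands at 31% of its change in bond order. In the carbon pairing, the exo path has lengths of 2.23 Å for C3-C5 and 2.06 Å for O8-C7 at the transition state of the exo substituted carbon at carbon path. C3-C5 stands at 37% of its change in bond order, and O8-C7 stands at 39% of its change in bond order. Its endo counterpart has lengths of 2.19 Å for C3-C5 and 2.04 Å for O8-C7 at the transition state of the endo substituted carbon at carbon path. C3-C5 stands at 38% of its change in bond order, and O8-C7 stands at 39% of its change in bond order.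

Now the energies, for which the level is ωB97M-V/def2-TZVP//B3LYP-D3(BJ)/def2-SVP in the gas phase and the energies are given in electronic energy, unless something else is named; a barrier is counted from the separated molecules. In the calculation, the endo path of the oxygen pairing has a barrier of 9.6 kcal/mol in electronic energy above the separated molecules at ωB97M-V/def2-TZVP//B3LYP-D3(BJ)/def2-SVP in the gas phase on the endo substituted carbon at oxygen path. Its exo counterpart has a barrier of 8.8 kcal/mol in electronic energy above the separated molecules at ωB97M-V/def2-TZVP//B3LYP-D3(BJ)/def2-SVP in the gas phase on the exo substituted carbon at oxygen path. In the carbon pairing, the exo path shows a barrier of 8.2 kcal/mol in electronic energy above the separated molecules at ωB97M-V/def2-TZVP//B3LYP-D3(BJ)/def2-SVP in the gas phase on the exo substituted carbon at carbon path. Its endo counterpart comes to a barrier of 7.6 kcal/mol in electronic energy above the separated molecules at ωB97M-V/def2-TZVP//B3LYP-D3(BJ)/def2-SVP in the gas phase on the endo substituted carbon at carbon path. The series spans a range of 2.0 kcal/mol between the lowest and the highest value of the barrier in electronic energy above the separated molecules at ωB97M-V/def2-TZVP//B3LYP-D3(BJ)/def2-SVP in the gas phase in the series.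

What of the two paths of the carbon pairing? The barrier in electronic energy above the separated molecules at ωB97M-V/def2-TZVP//B3LYP-D3(BJ)/def2-SVP in the gas phase of the endo substituted carbon at carbon path and that of the exo substituted carbon at carbon path lie 0.6 kcal/mol apart, which counts as about the same. On the verdict, the endo substituted carbon at carbon path and the exo substituted carbon at carbon path lie too close to name a winner. Set beside the endo path of the oxygen pairing, going from the endo substituted carbon at oxygen path to the endo substituted carbon at carbon path lowers the barrier in electronic energy above the separated molecules at ωB97M-V/def2-TZVP//B3LYP-D3(BJ)/def2-SVP in the gas phase by 2.0 kcal/mol, from 9.6 kcal/mol to 7.6 kcal/mol. Beside its exo path, going from the exo substituted carbon at oxygen path to the endo substituted carbon at carbon path lowers the barrier in electronic energy above the separated molecules at ωB97M-V/def2-TZVP//B3LYP-D3(BJ)/def2-SVP in the gas phase by 1.2 kcal/mol, from 8.8 kcal/mol to 7.6 kcal/mol.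

What do the names endo and exo mean for the oxygen pairing? The barrier in electronic energy above the separated molecules at ωB97M-V/def2-TZVP//B3LYP-D3(BJ)/def2-SVP in the gas phase on the endo substituted carbon at oxygen path, 9.6 kcal/mol, and that on the exo substituted carbon at oxygen path, 8.8 kcal/mol, are about the same. And across the two pairings, on the exo name? The barrier in electronic energy above the separated molecules at ωB97M-V/def2-TZVP//B3LYP-D3(BJ)/def2-SVP in the gas phase on the exo substituted carbon at oxygen path, 8.8 kcal/mol, and that on the exo substituted carbon at carbon path, 8.2 kcal/mol, are about the same.

Next comes the character of the four transition states. The transition state is early in all four paths. How do the two new bonds stand against each other in the carbon pairing? At the transition state of the exo substituted carbon at carbon path, O8-C7 and C3-C5 are about equally far along, and O8-C7 and C3-C5 are about equally far along at the transition state of the endo substituted carbon at carbon path.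

The remaining question concerns the two sides of the reaction as a whole: what separates the products from the starting molecules on each path? In rising order of the reaction energy in electronic energy between the separate, relaxed molecules of the two sides at ωB97M-V/def2-TZVP//B3LYP-D3(BJ)/def2-SVP in the gas phase: the endo substituted carbon at carbon path, -37.6 kcal/mol, and the exo substituted carbon at carbon path, -37.6 kcal/mol, and the endo substituted carbon at oxygen path, -37.5 kcal/mol, and the exo substituted carbon at oxygen path, -37.5 kcal/mol, about the same.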